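`N#C[C@@H]1[NH:4][CH:8]=[N:6][CH2:5]1`

Question: how high is the barrier for moving H5 from C5 to N4 in `N#C[C@H]1CN=CN1`, and what does the transition state look like?

The forecaster could see the two drawn structures, the list of bonds that change, the level and the medium; it could see no number of the calculation. The labelled reaction is `N#C[C@@H]1[NH:4][CH:8]=[N:6][CH2:5]1>>N#C[C@@H]1[NH2+:4][CH-:8][N:6]=[CH:5]1`. The reactant is a ring of five atoms. C5 is a ring methylene carbon bonded to N6 and to the carbon that bears the cyano group. N4 is bonded to that same cyano-bearing carbon and to C8. In the step C5-H5 breaks and N4-H5 forms. In the drawn product `N#C[C@H]1[CH:5]=[N:6][CH-:8][NH2+:4]1` C8 carries a formal negative charge and N4 a formal positive charge, and C5-N6 rises to a double bond while N6-C8 drops to a single bond.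

From these structures the forecaster reasoned that the hydrogen would have to cross the ring between two atoms that are not neighbours. It reasoned that the cyano-bearing carbon would hold C5 and N4 apart, so that H5 should have to stretch away from C5 before reaching N4. The forecaster judged that the charge-separated product should lie high above the reactant. It thought the carbanion would find only some support from its two nitrogen neighbours, and that the cyano group would help little. The forecaster concluded that a bent four-centre arrangement and such a product should give a very high barrier. It expected the carbon-hydrogen bond to be largely broken before the nitrogen lone pair could engage H5. The forecaster therefore expected a transition state resembling the product, with C5-H5 stretched beyond its bonded length and N4-H5 only somewhat beyond a normal bond of its kind.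

Now the calculation. The reacting atoms form a ring of four atoms at the saddle point, and the path has a single stage. For reference, the calculation gives C5-H5 measuring 1.10 Å at the reactant end of the path, and on the other side N4-H5 measuring 1.04 Å at the product end of the path. The saddle point itself shows 1.28 Å for N4-H5 and 1.72 Å for C5-H5 at the transition state. The mode that carries the molecule over it has a single imaginary frequency of 1441i cm-1.

How far have the bonds changed there? A word on the measures: the bond orders are of Wiberg's kind, in the IAO basis and the charges are IAO charges, at B3LYP-D3(BJ)/def2-SVP. The calculation gives N4-H5 with a bond order of 0.51 at the transition state and C5-H5 with a bond order of 0.34. In terms of progress, the two forming and breaking bonds have made 62% of their change in bond order on average. On the sequence of the two, C5-H5 and N4-H5 are about equally far along at the transition state. By this measure, the guess that C5-H5 would be largely broken before N4 could engage H5 does not hold. Within the ring the calculation finds C5-N6 with a bond order of 1.30 at the transition state and N6-C8 with a bond order of 1.65.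

The energies come next, and their convention is this: what follows is electronic energy at M06-2X/def2-TZVP on geometries from B3LYP-D3(BJ)/def2-SVP in the gas phase wherever nothing else is named, with each barrier counted from the minimum at the reactant end of the path. The calculation gives a 75.3 kcal/mol barrier in electronic energy above the minimum at the reactant end of the path at M06-2X/def2-TZVP//B3LYP-D3(BJ)/def2-SVP in the gas phase. The product end corresponds to a reaction energy of 59.1 kcal/mol in electronic energy between the minima at the two ends of the path at M06-2X/def2-TZVP//B3LYP-D3(BJ)/def2-SVP in the gas phase.

The verdicts follow guess by guess. On the position of the saddle point: the blind forecast that the transition state would be late holds: this is a late transition state. On the new bond to nitrogen: the blind forecast of 1.28 Å for N4-H5 at the transition state came out exactly right, which counts as a hit. On the bond leaving carbon: the forecast of 1.42 Å for C5-H5 came out 0.30 Å too short. On the height of the climb: the blind forecast of 68.0 kcal/mol for the barrier in electronic energy above the minimum at the reactant end of the path at M06-2X/def2-TZVP//B3LYP-D3(BJ)/def2-SVP in the gas phase came out 7.3 kcal/mol too low.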